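`C[C:5]1=[C:1](c2ccccn2)[CH2:3]C[CH2:6]1`

Trust nothing that the drawing does not show. The ring as drawn has five carbon atoms. C1 carries a pyridyl group and C5 carries a methyl group, and C1 and C5 share the ring double bond. C3 is bonded to C1 and holds H3, while C6 is bonded to C5 and holds H6. A methylene carbon links C3 and C6.

The step as drawn is `C[C:5]1=[C:1](c2ccccn2)[CH2:3]C[CH2:6]1>>C[C:5]1=[CH:6]C[CH:3]=[C:1]1c1ccccn1.[H][H]`. As drawn, from left to right, this step is a loss of dihydrogen from a five-membered ring (a 1,4-elimination across the ring).

Read off the two sides, H3-H6 forms, H3-C3 breaks and C6-H6 breaks. C3-C1 rises to a double bond, C5-C6 rises to a double bond, and C1-C5 drops to a single bond.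

The forecaster reasoned that electrons would move in a cyclic array through a single transition state. It expected one continuous stage with no intermediate. The forecaster argued that the step would trade carbon-hydrogen bonds for the hydrogen-hydrogen bond and a further carbon-carbon pi bond. It concluded that this trade and the pull of the hydrogens toward each other would fix the barrier. It expected a late transition state with the dihydrogen nearly formed. The forecaster reasoned that conjugation with the pyridyl ring should ease the loss of H3 from C3. It expected H3-H6 to change before C6-H6, with C6 beside the methyl-bearing carbon.

All of that needs testing. Before any number, unless the sentence names something else, read every energy as electronic energy at B3LYP-D3(BJ)/def2-SVP in the gas phase and every barrier as measured from the minimum at the reactant end of the path. For the bonds, bond orders are Wiberg bond orders in the IAO basis.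

Where do H3 and H6 stand on the way up? 25% into the stretch of the path in which the bonds change, the electronic energy at B3LYP-D3(BJ)/def2-SVP in the gas phase stands at 53.7 kcal/mol above the minimum at the reactant end of the path; H3-H6 is 1.23 Å long (bond order 0.21), H3-C3 is 1.39 Å long (0.68), C6-H6 is 1.42 Å long (0.65).

Where does the transition state lie? The transition state comes at 41% of the stretch of the path in which the bonds change.

How high does that saddle point stand? The computed climb comes to a barrier of 64.6 kcal/mol above the minimum at the reactant end of the path, in electronic energy at ωB97M-V/def2-TZVP//B3LYP-D3(BJ)/def2-SVP in the gas phase. Beside it stands a barrier of 61.3 kcal/mol above the minimum at the reactant end of the path, in electronic energy at B3LYP-D3(BJ)/def2-SVP in the gas phase. The blind forecast of 66.0 kcal/mol for the barrier in electronic energy above the minimum at the reactant end of the path at B3LYP-D3(BJ)/def2-SVP in the gas phase proved 4.7 kcal/mol too high.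

How far have H3-H6, H3-C3 and C6-H6 moved by then? The blind forecast that the transition state would be late does not hold: the three forming and breaking bonds have made 55% of their change in bond order at the transition state, on average: by that measure (under 40% early, over 60% late) it is central; where it lies on the way, in per cent of the stretch, is another measure.

Do the two bonds to carbon keep pace, C6-H6 against H3-C3? Along the path C6-H6 and H3-C3 change together.

And H3-H6 against C6-H6? The blind forecast that H3-H6 would change before C6-H6 along the path is one that the numbers lean against: the bond orders put C6-H6 ahead, though not by enough on every measure for a firm call.

How many stages does the path have? The forecast that the path would run in one stage holds: the path runs in one stage.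

What remains of H3-C3 and C6-H6 on the far side of the saddle point? 93% into the stretch of the path in which the bonds change, the electronic energy at B3LYP-D3(BJ)/def2-SVP in the gas phase stands at 45.2 kcal/mol above the minimum at the reactant end of the path; H3-H6 is 0.77 Å long (bond order 0.91), H3-C3 is 2.10 Å long (0.05), C6-H6 is 2.12 Å long (0.05).

From the point at 93% of that stretch the energy has 12.9 kcal/mol yet to fall to the minimum at the product end of the path. Overall the calculation gives a reaction energy of 32.3 kcal/mol between the minima at the two ends of the path, in electronic energy at B3LYP-D3(BJ)/def2-SVP in the gas phase.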